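Let us begin with the bonds, class. In `C[C:2]1=[C:7](O)[CH2:3][CH2:6][NH:4]1` one bond has to go: C6-C3 breaks, and with it the five-membered ring opens. No new bond is made between atoms that were apart. Look at what is left around the cut. C2-N4 is drawn single in the ring and rises to a double bond in `C/[C:2]([C:7](O)=[CH2:3])=[NH+:4]/[CH2-:6]`. C3-C7 is drawn single and rises to a double bond as well. C7-C2, the double bond of the ring, drops to a single bond. What do you hold at the end? An open chain, with a positive formal charge on N4 and a negative one on C6, and with the hydroxyl group still on C7 and the methyl group still on C2.

Now you need an energy, and an energy needs a convention. Here it is: barriers are counted from the minimum at the reactant end of the path; unless something else is named they are given in electronic energy, in the gas phase, at B3LYP-D3(BJ)/def2-SVP. The saddle point and the two minima beside it were optimised at that level, and every other level you are about to meet is a single point on those structures.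

How high is the climb out of the ring? The calculation finds a 44.8 kcal/mol barrier in electronic energy above the minimum at the reactant end of the path at B3LYP-D3(BJ)/def2-SVP in the gas phase. And where does the open chain lie? The same structures yield a reaction energy in electronic energy between the minima at the two ends of the path at B3LYP-D3(BJ)/def2-SVP in the gas phase that comes to 32.9 kcal/mol.

What happens to the number when the level is changed? Take the levels one name at a time, and start with the nearest relative. There you get a 45.2 kcal/mol barrier in electronic energy above the minimum at the reactant end of the path at B3LYP/def2-SVP//B3LYP-D3(BJ)/def2-SVP in the gas phase. As for the shift, going from B3LYP-D3(BJ)/def2-SVP to B3LYP/def2-SVP//B3LYP-D3(BJ)/def2-SVP, in electronic energy in the gas phase, moves the barrier, counted from the minimum at the reactant end of the path, by 0.4 kcal/mol, which counts as about the same.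

Next comes a level with another functional and another basis set. Its answer for the ring opening is a 49.8 kcal/mol barrier in electronic energy above the minimum at the reactant end of the path at M06-2X/def2-TZVP//B3LYP-D3(BJ)/def2-SVP in the gas phase. Set beside the starting value, going from B3LYP-D3(BJ)/def2-SVP to M06-2X/def2-TZVP//B3LYP-D3(BJ)/def2-SVP, in electronic energy in the gas phase, raises the barrier, counted from the minimum at the reactant end of the path, by 5.0 kcal/mol. For the open chain this level has a reaction energy in electronic energy between the minima at the two ends of the path at M06-2X/def2-TZVP//B3LYP-D3(BJ)/def2-SVP in the gas phase that comes to 38.7 kcal/mol.

One level remains. For the open chain you read a reaction energy in electronic energy between the minima at the two ends of the path at ωB97M-V/def2-TZVP//B3LYP-D3(BJ)/def2-SVP in the gas phase that comes to 41.9 kcal/mol. For the saddle point it comes out as a 51.5 kcal/mol barrier in electronic energy above the minimum at the reactant end of the path at ωB97M-V/def2-TZVP//B3LYP-D3(BJ)/def2-SVP in the gas phase. Against the geometry's own level, going from B3LYP-D3(BJ)/def2-SVP to ωB97M-V/def2-TZVP//B3LYP-D3(BJ)/def2-SVP, in electronic energy in the gas phase, raises the barrier, counted from the minimum at the reactant end of the path, by 6.7 kcal/mol.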